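Which bonds have to be made and which have to be broken in `C[C:9](=[CH2:4])[CH:1]=[O:7].CCO[CH:6]=[CH2:2]>>CCO[C@@H:6]1[O:7][CH:1]=[C:9](C)[CH2:4][CH2:2]1`?

The step drawn here, read from left to right, is a hetero-Diels-Alder reaction of a heterodiene with an alkene.

Two new single bonds join the partners: C4-C2 forms at one end and O7-C6 forms at the other. No pair of atoms comes apart entirely on the way across. C4-C9 drops to a single bond, C1-O7 drops to a single bond and C2-C6 drops to a single bond, while C9-C1 rises to a double bond.

What are the two molecules on the left? `[CH2:4]=[C:9](C)[CH:1]=[O:7]` is methacrolein, an aldehyde with C1-O7 as its carbon-oxygen double bond and C4-C9 as its carbon-carbon double bond. `[CH2:2]=[CH:6]OCC` is ethyl vinyl ether, whose double bond is C2-C6.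

What sits at the reacting atoms? C4 and C2 are both methylene ends. C1 carries a hydrogen and C9 a methyl group. C6 carries a hydrogen and the ethoxy group.

What stands on the right? `CCO[C@H:6]1[CH2:2][CH2:4][C:9](C)=[CH:1][O:7]1` is a single molecule, a dihydropyran, with a six-membered ring that contains one oxygen, O7. C6 now bears two oxygens, O7 and that of the ethoxy group, and is a stereocentre, drawn as one of its two mirror forms.

Both reaction energies are differences between the separate, relaxed molecules of the two sides, product side less reactant side; the geometries, the harmonic frequencies and the energies all come from one level, B3LYP-D3(BJ)/def2-SVP in the gas phase; the class is one in which two molecules become one; each species counts as an ideal gas at 1 atm, 298.15 K. This step has an electronic reaction energy of -33.3 kcal/mol; in free energy it stands at -14.9 kcal/mol: a correction of +18.4 kcal/mol. +14.5 kcal/mol is the entropy term by itself: two freely moving molecules have become one, which trades translation and rotation for vibration; zero-point energy and thermal enthalpy make up the other +3.9 kcal/mol of the correction. Class aside, over 22,021 computed steps in which two molecules become one, none larger than 28 non-hydrogen atoms, the middle one of the corrections is +18.1 kcal/mol; four in five stay between +16.1 kcal/mol and +19.7 kcal/mol; a step of an unknown class can go by this: add 18.1 kcal/mol to its electronic reaction energy, give or take 2.0 kcal/mol. The margin is too narrow for some kinds of joining, though, whose correction is only about 15 kcal/mol. +19.1 kcal/mol is the median correction of 174 counted steps of this one class; four in five of them lie from +18.3 kcal/mol to +19.8 kcal/mol; this step's own correction lies inside that range. The finer rule puts the reaction energy in free energy of a further step of the class at its electronic reaction energy plus 19.1 kcal/mol, margin 0.8 kcal/mol, as far as that range reaches from the median; what the margin covers is the correction's spread, not the error of a reaction energy. Here the rule by the count of molecules yields -15.2 kcal/mol and the calculation -14.9 kcal/mol: a gap of 0.3 kcal/mol, inside that rule's margin of 2.0 kcal/mol. With the class's median instead, -33.3 kcal/mol plus 19.1 kcal/mol makes -14.2 kcal/mol, 0.7 kcal/mol away from the computed -14.9 kcal/mol, inside the class's margin of 0.8 kcal/mol; on this step the rule by the count of molecules is the closer of the two.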